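In `C[S:4]Cc1ccccc1.C[C:5](=[O:1])[O:3][OH:8]>>C[S@@:4](Cc1ccccc1)=[O:8].C[C:5]([OH:1])=[O:3]`, S4-O8 and H8-O1 are the bonds to be made, and O8-H8 and O8-O3 are the bonds to be broken. O8 passes from O3 to S4, and H8 passes from O8 to O1. Around C5, the drawn structures show C5-O1 dropping to a single bond and O3-C5 rising to a double bond. S4 keeps its methyl group and its benzyl group, and the new oxygen makes it a sulfoxide sulfur. The step drawn here, read from left to right, is an oxidation of a sulfide or thiophene at sulfur by a peracid. The barrier is computed for the neutral sulfide and the neutral peracid in the gas phase, so it gives no rate, and this step alone does not show how a sulfide compares with its sulfoxide.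

The saddle point and the minima on both sides were optimised at B3LYP-D3(BJ)/def2-SVP, and every other level is a single point on those geometries. How high does this saddle point stand, and how far does that number differ from one level to the next? What separates the two ends of the step at each level? The setting, unless another is named: electronic energy, B3LYP-D3(BJ)/def2-SVP, the gas phase, with a barrier measured from the separated molecules.

The shifts come ahead of the barriers themselves. To begin, in electronic energy in the gas phase, the change from B3LYP-D3(BJ)/def2-SVP to B3LYP/def2-SVP//B3LYP-D3(BJ)/def2-SVP raises the barrier, counted from the separated molecules, by 6.0 kcal/mol. With a change of basis set, in electronic energy in the gas phase, the change from B3LYP-D3(BJ)/def2-SVP to B3LYP-D3(BJ)/def2-TZVP//B3LYP-D3(BJ)/def2-SVP raises the barrier, counted from the separated molecules, by 1.2 kcal/mol. Another functional comes next, on the original basis set: in electronic energy in the gas phase, the change from B3LYP-D3(BJ)/def2-SVP to ωB97X-D/def2-SVP//B3LYP-D3(BJ)/def2-SVP raises the barrier, counted from the separated molecules, by 11.0 kcal/mol. Keeping that functional and changing the basis set, in electronic energy in the gas phase, the change from B3LYP-D3(BJ)/def2-SVP to ωB97X-D/6-311+G(d,p)//B3LYP-D3(BJ)/def2-SVP raises the barrier, counted from the separated molecules, by 9.5 kcal/mol. Last stands a different functional on that same basis set: in electronic energy in the gas phase, the change from B3LYP-D3(BJ)/def2-SVP to M06-2X/6-311+G(d,p)//B3LYP-D3(BJ)/def2-SVP raises the barrier, counted from the separated molecules, by 13.2 kcal/mol.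

Now the barriers, level by level. The reference for all these shifts is a barrier that comes to 3.0 kcal/mol in electronic energy above the separated molecules at B3LYP-D3(BJ)/def2-SVP in the gas phase. The list opens with a barrier that comes to 9.0 kcal/mol in electronic energy above the separated molecules at B3LYP/def2-SVP//B3LYP-D3(BJ)/def2-SVP in the gas phase. The change of basis set brings a barrier that comes to 4.2 kcal/mol in electronic energy above the separated molecules at B3LYP-D3(BJ)/def2-TZVP//B3LYP-D3(BJ)/def2-SVP in the gas phase. The next functional yields a barrier that comes to 14.0 kcal/mol in electronic energy above the separated molecules at ωB97X-D/def2-SVP//B3LYP-D3(BJ)/def2-SVP in the gas phase. Its second basis set yields a barrier that comes to 12.5 kcal/mol in electronic energy above the separated molecules at ωB97X-D/6-311+G(d,p)//B3LYP-D3(BJ)/def2-SVP in the gas phase. The list closes with a barrier that comes to 16.2 kcal/mol in electronic energy above the separated molecules at M06-2X/6-311+G(d,p)//B3LYP-D3(BJ)/def2-SVP in the gas phase.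

The two ends of the step remain, taken in the same order. The reference here is a reaction energy that comes to -32.2 kcal/mol in electronic energy between the separate, relaxed molecules of the two sides at B3LYP-D3(BJ)/def2-SVP in the gas phase. Then come a reaction energy that comes to -30.6 kcal/mol in electronic energy between the separate, relaxed molecules of the two sides at B3LYP/def2-SVP//B3LYP-D3(BJ)/def2-SVP in the gas phase and a reaction energy that comes to -45.8 kcal/mol in electronic energy between the separate, relaxed molecules of the two sides at B3LYP-D3(BJ)/def2-TZVP//B3LYP-D3(BJ)/def2-SVP in the gas phase. The next two entries are a reaction energy that comes to -31.9 kcal/mol in electronic energy between the separate, relaxed molecules of the two sides at ωB97X-D/def2-SVP//B3LYP-D3(BJ)/def2-SVP in the gas phase and a reaction energy that comes to -35.4 kcal/mol in electronic energy between the separate, relaxed molecules of the two sides at ωB97X-D/6-311+G(d,p)//B3LYP-D3(BJ)/def2-SVP in the gas phase. The final entry is a reaction energy that comes to -34.8 kcal/mol in electronic energy between the separate, relaxed molecules of the two sides at M06-2X/6-311+G(d,p)//B3LYP-D3(BJ)/def2-SVP in the gas phase. Outside that comparison, for steps of this kind the more reliable ωB97M-V/def2-TZVP puts the reaction energy about 10 kcal/mol lower than ωB97X-D/6-311+G(d,p) does, which would make it about -45 kcal/mol for this step.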